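Let me read the drawing first. I take the step as drawn: `C[CH:4]=[C:5]=O.c1csc([CH:2]=[O:8])c1>>C[C@@H:4]1[C:5](=O)[O:8][C@H:2]1c1cccs1`. C4 carries a methyl group and one hydrogen. C5 is the central carbon of the cumulated system and holds the ketene oxygen. C2 carries one hydrogen and the thiophene ring, joined through the ring carbon next to sulfur. O8 is the carbonyl oxygen on C2.

Now the bonds. C4-C2 forms. C5-O8 forms. C4-C5 drops to a single bond. C2-O8 drops to a single bond. The product is drawn with a four-membered ring. I commit to that list and move on.

As drawn, from left to right, this step is a [2+2] cycloaddition of a ketene with a carbonyl compound to a beta-lactone.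

What should this cost? The forecaster reasoned that O8 should attack C5 and that C4-C2 should close later in the same motion. The forecaster judged that neither the methyl group nor the thiophene ring should matter much. The forecaster expected the cost to lie in building a dipolar transition state with no solvent or Lewis acid to help. And the overall energy? The forecaster argued that trading two pi bonds for two sigma bonds should release energy. It reasoned that the four-membered ring and the lost conjugation with the thiophene ring should give part of that back.

I need an energy now. The level is ωB97M-V/def2-TZVP//B3LYP-D3(BJ)/def2-SVP in the gas phase and the energies are given in electronic energy, unless something else is named; a barrier is counted from the separated molecules. The calculation gives a 22.6 kcal/mol barrier in electronic energy above the separated molecules at ωB97M-V/def2-TZVP//B3LYP-D3(BJ)/def2-SVP in the gas phase. The blind forecast of 33.0 kcal/mol for the barrier in electronic energy above the separated molecules at ωB97M-V/def2-TZVP//B3LYP-D3(BJ)/def2-SVP in the gas phase came out 10.4 kcal/mol too high.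

That is the bare number, and I go on from it. Next I bring in zero-point energy. This saddle point then stands at a 24.0 kcal/mol barrier in electronic energy with zero-point energy above the separated molecules at ωB97M-V/def2-TZVP//B3LYP-D3(BJ)/def2-SVP in the gas phase. Enthalpy is my next stop. Here I arrive at a 23.3 kcal/mol barrier in enthalpy above the separated molecules at ωB97M-V/def2-TZVP//B3LYP-D3(BJ)/def2-SVP in the gas phase. Now free energy, with harmonic modes. The step costs a 36.2 kcal/mol barrier in free energy (harmonic, 1 atm) above the separated molecules at ωB97M-V/def2-TZVP//B3LYP-D3(BJ)/def2-SVP in the gas phase. Then I treat the low modes after Grimme. That treatment brings a 37.0 kcal/mol barrier in free energy (low modes after Grimme, 1 atm) above the separated molecules at ωB97M-V/def2-TZVP//B3LYP-D3(BJ)/def2-SVP in the gas phase.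

One choice remains. For dissolved molecules, the standard state of a free energy is a fixed reference concentration, the molar scale, in place of a fixed reference pressure. On that scale I have a 34.3 kcal/mol barrier in free energy (harmonic, 1 M) above the separated molecules at ωB97M-V/def2-TZVP//B3LYP-D3(BJ)/def2-SVP in the gas phase. The Grimme variant stands at a 35.1 kcal/mol barrier in free energy (low modes after Grimme, 1 M) above the separated molecules at ωB97M-V/def2-TZVP//B3LYP-D3(BJ)/def2-SVP in the gas phase.

Now where the step leads. The path ends on the beta-lactone, with a reaction energy in electronic energy between the minima at the two ends of the path at B3LYP-D3(BJ)/def2-SVP in the gas phase that comes to -22.7 kcal/mol. Next comes a reaction energy in electronic energy between the minima at the two ends of the path at ωB97M-V/def2-TZVP//B3LYP-D3(BJ)/def2-SVP in the gas phase that comes to -26.9 kcal/mol. Then I write down a reaction energy in electronic energy between the separate, relaxed molecules of the two sides at ωB97M-V/def2-TZVP//B3LYP-D3(BJ)/def2-SVP in the gas phase that comes to -30.2 kcal/mol. The blind forecast of -21.0 kcal/mol for the reaction energy in electronic energy between the separate, relaxed molecules of the two sides at ωB97M-V/def2-TZVP//B3LYP-D3(BJ)/def2-SVP in the gas phase came out 9.2 kcal/mol too high.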